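`CC(C)(C)[C@H:6]([CH:2]=[CH2:7])[O:4][C:8](C)=[CH2:9]`

Look at C6 in both drawings, `[CH2:7]=[CH:2][C@H:6]([O:4][C:8](=[CH2:9])C)C(C)(C)C` and `[CH2:7]=[CH:2][C@@H:6]([O:4][C:8](=[CH2:9])C)C(C)=O`. It holds O4, a hydrogen, the vinyl carbon C2 and the group that varies, tert-butyl in one member and acetyl in the other. O4 goes on to C8, which carries a methyl and the methylene end C9, and C7 is the far end of the vinyl unit. The whole change, on the tert-butyl member: `CC(C)(C)[C@H:6]([CH:2]=[CH2:7])[O:4][C:8](C)=[CH2:9]>>CC(C)(C)/[CH:6]=[CH:2]\[CH2:7][CH2:9][C:8](C)=[O:4]`. C9-C7 forms and O4-C6 breaks. C8-O4 rises to a double bond, C6-C2 rises to a double bond, and C9-C8 and C2-C7 each drop to a single bond. The reacting atoms make a ring of six, a boat in both members. The varied group therefore sits directly on C6, one end of the breaking bond, and it ends up on the new alkene. Neither group touches C9 or C7.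

Before any numbers, the forecaster reasoned that the tert-butyl group would press on the tetrahedral C6 in the reactant and that this pressure should ease as C6 flattens. It also expected the alkyl group to give mild support to positive character developing on the allyl fragment. The acetyl group was expected to pull electron density from C6 and work against that positive character. The forecaster argued that conjugation of the new double bond with the carbonyl would be partial at the transition state. It reasoned that a reactant stabilised by the carbonyl next to the ether oxygen should offset that gain, a premise that is probably mistaken, since the saturated C6 lies between the carbonyl and O4 and keeps them out of conjugation. The forecaster concluded that the tert-butyl member would have the lower barrier and guessed a size for the gap.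

Unless something else is named, an energy here is an electronic energy at ωB97M-V/def2-TZVP on geometries from B3LYP-D3(BJ)/def2-SVP in the gas phase, and a barrier is counted from the reactant at its lowest located minimum. On which member sits where: the blind forecast that the tert-butyl member would have the lower barrier does not hold: the barrier in electronic energy above the reactant at its lowest located minimum at ωB97M-V/def2-TZVP//B3LYP-D3(BJ)/def2-SVP in the gas phase for the tert-butyl member, 39.2 kcal/mol, is higher than that for the acetyl member, 34.3 kcal/mol. The blind forecast of 2.0 kcal/mol for the gap by which the tert-butyl member would lie below the other, both barriers taken in electronic energy above the reactant at its lowest located minimum at ωB97M-V/def2-TZVP//B3LYP-D3(BJ)/def2-SVP in the gas phase, came out 6.9 kcal/mol too large. In the calculation, the barrier in electronic energy above the reactant at its lowest located minimum at ωB97M-V/def2-TZVP//B3LYP-D3(BJ)/def2-SVP in the gas phase of the acetyl member lies 4.9 kcal/mol below that of the tert-butyl member.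

Now the two transition states. By bond order is meant the Wiberg bond order in the IAO basis, by charge the IAO charge, at B3LYP-D3(BJ)/def2-SVP. The varied group stands on C6. The bonds to ask about are O4-C6, then C9-C7. At the transition state of the tert-butyl member, O4-C6 is further along than C9-C7, and at the transition state of the acetyl member, O4-C6 is further along than C9-C7. How far have the two come on average? The mean share of their change in bond order that the two forming and breaking bonds have made at the transition state of the tert-butyl member, 45%, is larger than that at the transition state of the acetyl member, 39%. How evenly do they change? The synchronicity at the transition state of the tert-butyl member, 0.65, is larger than that at the transition state of the acetyl member, 0.57. And the place on the path: the transition state of the tert-butyl member is central, and the transition state of the acetyl member is early.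

Charges next, beginning at the carbon that bears the group: the charge on C6 at the transition state of the tert-butyl member, 0.02 e, is more positive than that at the transition state of the acetyl member, -0.04 e. The other end of the breaking bond shows a charge of -0.46 e on O4 at the transition state of the tert-butyl member and a charge of -0.44 e on O4 at the transition state of the acetyl member. At the forming bond, the two members are about the same in the charge on C9 and the charge on C7, all at the transition state.

Where does the step end? The reaction energy in electronic energy between the separate, relaxed molecules of the two sides at ωB97M-V/def2-TZVP//B3LYP-D3(BJ)/def2-SVP in the gas phase for the acetyl member, -20.9 kcal/mol, is lower than that for the tert-butyl member, -15.6 kcal/mol.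

One more look at the pair of barriers, now from the geometry calculation: the barrier in electronic energy above the reactant at its lowest located minimum at B3LYP-D3(BJ)/def2-SVP in the gas phase for the acetyl member, 25.8 kcal/mol, is lower than that for the tert-butyl member, 32.2 kcal/mol.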